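A: Here is the step as drawn: `N#CC[C:5](/[CH:7]=[CH:1]/COC[CH:6]=[CH2:3])=[CH2:4]>>N#CC[C:5]1=[CH:7][C@H:1]2COC[C@@H:6]2[CH2:3][CH2:4]1`. C5 carries a cyanomethyl group, and C1 and C6 sit at the two ends of a carbon-oxygen-carbon tether. C3 and C4 are methylene ends.

B: Which bonds change?

A: C1-C6 and C4-C3 form. C1-C7, C5-C4 and C6-C3 each drop to a single bond, and C7-C5 rises to a double bond. The product has a six-membered carbon ring fused to a five-membered ring holding the oxygen.

A: As drawn, from left to right, this step is an intramolecular Diels-Alder reaction.

B: What would one expect from the structures alone?

A: The forecaster reasoned that the diene must first reach its s-cis arrangement at some cost. It thought the short tether would make the approach awkward. It judged that the cyanomethyl group would neither activate nor hinder the diene. The forecaster argued that the unactivated alkene would bring no polarization to ease the climb. It assumed the ether oxygen would make the five-ring closure easier. The forecaster concluded that the barrier should lie a little above that of a plain diene with an unactivated alkene.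

B: And the energy of the whole reaction?

A: The forecaster reasoned that turning pi bonds into sigma bonds should release a great deal of energy. It thought the fused rings and the lost freedom of the tether should take back part of that gain. It expected a result less negative than for an intermolecular cycloaddition.

B: How high is the climb, then?

A: First the convention: unless something else is named, an energy here is an electronic energy at ωB97M-V/def2-TZVP on geometries from B3LYP-D3(BJ)/def2-SVP in the gas phase and a barrier is counted from the reactant at its lowest located minimum. The calculation gives a barrier of 27.4 kcal/mol at ωB97M-V/def2-TZVP//B3LYP-D3(BJ)/def2-SVP in the gas phase, in electronic energy, above the reactant at its lowest located minimum. The blind forecast of 27.0 kcal/mol for the barrier in electronic energy above the reactant at its lowest located minimum at ωB97M-V/def2-TZVP//B3LYP-D3(BJ)/def2-SVP in the gas phase proved 0.4 kcal/mol too low, which counts as a hit.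

B: What is zero-point energy?

A: Zero-point energy is the vibrational energy a molecule keeps even at absolute zero. Including it, the saddle point stands at a barrier of 27.8 kcal/mol at ωB97M-V/def2-TZVP//B3LYP-D3(BJ)/def2-SVP in the gas phase, in electronic energy with zero-point energy, above the reactant at its lowest located minimum.

B: Enthalpy next?

A: That step of the ladder is a barrier of 26.7 kcal/mol at ωB97M-V/def2-TZVP//B3LYP-D3(BJ)/def2-SVP in the gas phase, in enthalpy, above the reactant at its lowest located minimum.

B: And free energy?

A: The climb comes out as a barrier of 30.2 kcal/mol at ωB97M-V/def2-TZVP//B3LYP-D3(BJ)/def2-SVP in the gas phase, in free energy (harmonic, 1 atm), above the reactant at its lowest located minimum.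

B: And the low modes?

A: Their treatment brings a barrier of 29.5 kcal/mol at ωB97M-V/def2-TZVP//B3LYP-D3(BJ)/def2-SVP in the gas phase, in free energy (low modes after Grimme, 1 atm), above the reactant at its lowest located minimum.

B: The standard state?

A: That last rung holds a barrier of 30.2 kcal/mol at ωB97M-V/def2-TZVP//B3LYP-D3(BJ)/def2-SVP in the gas phase, in free energy (harmonic, 1 M), above the reactant at its lowest located minimum and a barrier of 29.5 kcal/mol at ωB97M-V/def2-TZVP//B3LYP-D3(BJ)/def2-SVP in the gas phase, in free energy (low modes after Grimme, 1 M), above the reactant at its lowest located minimum.

B: Where does the step lead?

A: The path ends with a reaction energy of -39.6 kcal/mol at ωB97M-V/def2-TZVP//B3LYP-D3(BJ)/def2-SVP in the gas phase, in electronic energy, between the minima at the two ends of the path. The geometry level has a reaction energy of -36.1 kcal/mol at B3LYP-D3(BJ)/def2-SVP in the gas phase, in electronic energy, between the minima at the two ends of the path. A third figure is a reaction energy of -36.9 kcal/mol at ωB97M-V/def2-TZVP//B3LYP-D3(BJ)/def2-SVP in the gas phase, in electronic energy, between the reactant and the product, each at its lowest located minimum. The blind forecast of -33.0 kcal/mol for the reaction energy in electronic energy between the reactant and the product, each at its lowest located minimum at ωB97M-V/def2-TZVP//B3LYP-D3(BJ)/def2-SVP in the gas phase proved 3.9 kcal/mol too high.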